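Which bonds have to be made and broken in `CC(=O)O[CH2:2][C:8]1([N+:3](=[O:6])[O-:5])CCCCC1>>CC(=O)O[CH:2]=[C:8]1CCCCC1.[N:3](=[O:6])[OH:5]`? H2-O5 forms, H2-C2 breaks and C8-N3 breaks. As drawn, from left to right, this step is a five-centre loss of nitrous acid from a nitroalkane.

Now read the reactant with me. C8 is a carbon of a six-membered ring, and it carries the nitro group through N3. C8 also carries the methylene carbon C2, which is joined to the ester oxygen. Where does H2 go? It passes from C2 to O5, the oxygen with the formal negative charge in the drawing. What becomes of C2-C8? It rises to a double bond. The nitrogen leaves with both of its oxygens as nitrous acid, `O=NO`, and the alkene `CC(=O)OC=C1CCCCC1` stays behind.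

The saddle point and the minima on both sides of it were optimised at B3LYP-D3(BJ)/def2-SVP in the gas phase. Every other level here is a single point on those structures. So you have two questions to ask. How high is the saddle point at the geometry's own level? And what do the other levels give for the barrier and for the reaction energy?

The setting, unless another is named: electronic energy, B3LYP-D3(BJ)/def2-SVP, the gas phase, with a barrier measured from the reactant at its lowest located minimum. For the saddle point, the calculation finds a 49.3 kcal/mol barrier at B3LYP-D3(BJ)/def2-SVP in the gas phase, in electronic energy, above the reactant at its lowest located minimum. Between the two sides stands a reaction energy of 25.7 kcal/mol at B3LYP-D3(BJ)/def2-SVP in the gas phase, in electronic energy, between the separate, relaxed molecules of the two sides.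

Now keep the structures and change the level. Next comes a 54.1 kcal/mol barrier at M06-2X/def2-TZVP//B3LYP-D3(BJ)/def2-SVP in the gas phase, in electronic energy, above the reactant at its lowest located minimum. With it you get a reaction energy of 21.6 kcal/mol at M06-2X/def2-TZVP//B3LYP-D3(BJ)/def2-SVP in the gas phase, in electronic energy, between the separate, relaxed molecules of the two sides. What is the shift against the geometry's own level? Going from B3LYP-D3(BJ)/def2-SVP to M06-2X/def2-TZVP//B3LYP-D3(BJ)/def2-SVP, in electronic energy in the gas phase, raises the barrier, counted from the reactant at its lowest located minimum, by 4.8 kcal/mol.

A final level remains. Here you read a 52.2 kcal/mol barrier at ωB97X-D/6-311+G(d,p)//B3LYP-D3(BJ)/def2-SVP in the gas phase, in electronic energy, above the reactant at its lowest located minimum. For the two sides, the computed value is a reaction energy of 24.4 kcal/mol at ωB97X-D/6-311+G(d,p)//B3LYP-D3(BJ)/def2-SVP in the gas phase, in electronic energy, between the separate, relaxed molecules of the two sides. And the shift? Going from B3LYP-D3(BJ)/def2-SVP to ωB97X-D/6-311+G(d,p)//B3LYP-D3(BJ)/def2-SVP, in electronic energy in the gas phase, raises the barrier, counted from the reactant at its lowest located minimum, by 2.9 kcal/mol.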